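What sits on the reacting atoms? The step as drawn is `C1C[C@@]2(C)CCC[C@](O)(C)[C@@H]2C[C@@H]1[C:6](=[CH2:1])C(OC)=O.[C:9](F)(F)F>>F[C:9](F)(F)[CH2:1][C:6](C(=O)OC)[C@H]1C[C@H]2[C@@](C)(CCC[C@]2(C)CC1)O`. C1 is a methylene end, joined by a double bond to C6. C6 carries the ester group and a ring carbon. That ring carbon belongs to two fused six-membered rings, which also bear two methyl groups and a hydroxyl group. C9 is the radical carbon of the trifluoromethyl radical and has three fluorines on it. The bond C1-C9 forms, and C1-C6 drops to a single bond.

As drawn, the step is an addition of a carbon radical to the methylene end of an alkene that bears a carbonyl group.

The drawing alone gives neither an energy nor a length. What would one expect from it? The forecaster reasoned that a weak pi bond would give way to a strong new carbon-carbon bond. It thought the radical highly reactive and electrophilic. From this the forecaster expected a very early transition state. The forming bond was expected to stay far from its final length. The forecaster assumed that weak contacts would hold the partners together, and that the barrier would mainly reflect the loss of those contacts plus a small intrinsic cost.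

What do the structures themselves say about the double bond? The calculation places C1-C6 at 1.33 Å at the path's reactant end, then C1-C6 at 1.34 Å in the transition state and C1-C6 at 1.49 Å in the path's last minimum.

How far apart are the two carbons that bond? The optimised structures have a C1-C9 separation of 2.52 Å in the transition state and C1-C9 at 1.52 Å at the end of the path. The blind guess of 2.38 Å for C1-C9 in the transition state came out 0.14 Å too short.

How high does the barrier lie? For that, the terms must be clear: gas-phase electronic energy is meant, measured from the two partners' complex.

OrbMol v2 (a neural network potential) yielded both energies and geometries.

The step needs a barrier of 1.4 kcal/mol. The blind guess of 3.0 kcal/mol for the barrier ended up 1.6 kcal/mol too high. And what does the whole step release? It comes with a -42.1 kcal/mol reaction energy, between the path's two minima. A single arrangement and conformer of the partners was followed, and a lower one is not ruled out. The potential imitates ωB97M-V in def2-TZVPD.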